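`C[N-:1][N+:9]#[C:4]C#N.C1C[C:7](=[O:2])C1`

A methyl group sits on N1 and a cyano group on C4 in the reaction `C[N-:1][N+:9]#[C:4]C#N.C1C[C:7](=[O:2])C1>>C[N:1]1[N:9]=[C:4](C#N)[O:2][C:7]12CCC2`. N1 carries the formal negative charge and N9, its neighbour, the formal positive charge, and N9 is joined to C4 by a triple bond. In the partner, the carbonyl carbon C7 belongs to a four-membered ring, flanked by two ring methylene groups, and O2 is its oxygen. As drawn, from left to right, this step is a 1,3-dipolar cycloaddition of a nitrile imine to a carbonyl group.

Two bonds form, C4-O2 and N1-C7. O2-C7 drops to a single bond, and C4-N9, drawn triple on the left, is drawn double on the right. The formal charges on N1 and N9 are gone in the product as drawn. The new ring runs through N1, N9, C4, O2 and C7, and C7 then belongs to both rings. At the saddle point the reacting atoms form a ring of five atoms.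

The saddle point and the minima on both sides were optimised at B3LYP-D3(BJ)/def2-SVP, and every other level here is a single point on those geometries. How high is the barrier at each level? How far does each level stand from the geometry's own? What reaction energy goes with each of them? The level is B3LYP-D3(BJ)/def2-SVP in the gas phase, the energies are given in electronic energy and a barrier is counted from the separated molecules, unless something else is named.

Two of the other levels differ from the geometry's level in the basis set alone. For the first of these, with B3LYP-D3(BJ)/def2-SVP as the reference, B3LYP-D3(BJ)/6-31G(d)//B3LYP-D3(BJ)/def2-SVP moves the barrier, counted from the separated molecules, by no more than 0.6 kcal/mol, in electronic energy in the gas phase: the two values count as about the same. For the second, with B3LYP-D3(BJ)/def2-SVP as the reference, B3LYP-D3(BJ)/def2-TZVP//B3LYP-D3(BJ)/def2-SVP gives a barrier, counted from the separated molecules, that is 3.4 kcal/mol higher, in electronic energy in the gas phase. The remaining two carry another functional, and one of them another basis set as well. For that one, with B3LYP-D3(BJ)/def2-SVP as the reference, M06-2X/6-311+G(d,p)//B3LYP-D3(BJ)/def2-SVP gives a barrier, counted from the separated molecules, that is 3.9 kcal/mol higher, in electronic energy in the gas phase. For the one that keeps the basis set of the geometry's level, with B3LYP-D3(BJ)/def2-SVP as the reference, ωB97X-D/def2-SVP//B3LYP-D3(BJ)/def2-SVP gives a barrier, counted from the separated molecules, that is 2.4 kcal/mol higher, in electronic energy in the gas phase.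

The barriers themselves come next, with the geometry's own level in front and the others in the same order. With the saddle point and the minima on both sides kept as optimised at B3LYP-D3(BJ)/def2-SVP, the barrier in electronic energy above the separated molecules in the gas phase comes to 6.8 kcal/mol at B3LYP-D3(BJ)/def2-SVP, 6.2 kcal/mol at B3LYP-D3(BJ)/6-31G(d), 10.2 kcal/mol at B3LYP-D3(BJ)/def2-TZVP, 10.7 kcal/mol at M06-2X/6-311+G(d,p) and 9.2 kcal/mol at ωB97X-D/def2-SVP.

Now the energy of the product against the two reactants, level by level. The calculation assigns the step a -46.2 kcal/mol reaction energy between the separate, relaxed molecules of the two sides, in electronic energy at B3LYP-D3(BJ)/def2-SVP in the gas phase. The two levels with another basis set alone give a -46.3 kcal/mol reaction energy between the separate, relaxed molecules of the two sides, in electronic energy at B3LYP-D3(BJ)/6-31G(d)//B3LYP-D3(BJ)/def2-SVP in the gas phase and a -39.7 kcal/mol reaction energy between the separate, relaxed molecules of the two sides, in electronic energy at B3LYP-D3(BJ)/def2-TZVP//B3LYP-D3(BJ)/def2-SVP in the gas phase. The two levels with another functional give a -52.2 kcal/mol reaction energy between the separate, relaxed molecules of the two sides, in electronic energy at M06-2X/6-311+G(d,p)//B3LYP-D3(BJ)/def2-SVP in the gas phase and a -55.1 kcal/mol reaction energy between the separate, relaxed molecules of the two sides, in electronic energy at ωB97X-D/def2-SVP//B3LYP-D3(BJ)/def2-SVP in the gas phase.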